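`COC(=O)[C:1]1=[C:6](c2cccc(Cl)c2)[CH2:9][N:8]=[N:7][CH2:5]1`

A: Look at the six-membered ring as drawn. C1 carries the ester group and C6 carries the chlorophenyl group, and these two atoms share the ring's carbon-carbon double bond. C5 is a methylene carbon bonded to C1, and C9 is a methylene carbon bonded to C6. Each methylene carbon holds one nitrogen, C5 with N7 and C9 with N8, and the two nitrogens are joined by a double bond. The reaction runs `COC(=O)[C:1]1=[C:6](c2cccc(Cl)c2)[CH2:9][N:8]=[N:7][CH2:5]1>>COC(=O)[C:1]([C:6](c1cccc(Cl)c1)=[CH2:9])=[CH2:5].[N:8]#[N:7]`.

B: Which bonds have to change?

A: C9-N8 and C5-N7 break, and the two nitrogens leave as dinitrogen. C9-C6 and C1-C5 each rise to a double bond, N7-N8 rises to a triple bond, and C6-C1 drops to a single bond. The step drawn here, read from left to right, is a retro-Diels-Alder loss of dinitrogen from a 3,6-dihydropyridazine to a diene.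

B: Then two things are open. How high is the barrier for this step, and how far does that number differ from level to level? Where do the geometries come from?

A: The saddle point and the minima on both sides were optimised at B3LYP-D3(BJ)/def2-SVP, and every other level is a single point on those geometries. Unless something else is named, an energy here is an electronic energy at B3LYP-D3(BJ)/def2-SVP in the gas phase, and a barrier is counted from the reactant at its lowest located minimum.

B: Take the shifts first, before any barrier itself. What does PBE0-D3(BJ)/def2-TZVP do?

A: Going from B3LYP-D3(BJ)/def2-SVP to PBE0-D3(BJ)/def2-TZVP//B3LYP-D3(BJ)/def2-SVP, in electronic energy in the gas phase, raises the barrier, counted from the reactant at its lowest located minimum, by 2.3 kcal/mol.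

B: And ωB97X-D/6-311+G(d,p)?

A: Going from B3LYP-D3(BJ)/def2-SVP to ωB97X-D/6-311+G(d,p)//B3LYP-D3(BJ)/def2-SVP, in electronic energy in the gas phase, raises the barrier, counted from the reactant at its lowest located minimum, by 3.5 kcal/mol.

B: And ωB97X-D/def2-SVP, the third of them?

A: Going from B3LYP-D3(BJ)/def2-SVP to ωB97X-D/def2-SVP//B3LYP-D3(BJ)/def2-SVP, in electronic energy in the gas phase, raises the barrier, counted from the reactant at its lowest located minimum, by 5.6 kcal/mol.

B: Now the barriers themselves, in that same order, starting from the level of the geometries.

A: In the calculation the step carries a barrier of 10.4 kcal/mol in electronic energy above the reactant at its lowest located minimum at B3LYP-D3(BJ)/def2-SVP in the gas phase. The first single point gives a barrier of 12.7 kcal/mol in electronic energy above the reactant at its lowest located minimum at PBE0-D3(BJ)/def2-TZVP//B3LYP-D3(BJ)/def2-SVP in the gas phase. The second single point gives a barrier of 13.9 kcal/mol in electronic energy above the reactant at its lowest located minimum at ωB97X-D/6-311+G(d,p)//B3LYP-D3(BJ)/def2-SVP in the gas phase. The third single point gives a barrier of 16.0 kcal/mol in electronic energy above the reactant at its lowest located minimum at ωB97X-D/def2-SVP//B3LYP-D3(BJ)/def2-SVP in the gas phase.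

B: Now the two ends of the step. What separates the ring from the diene and dinitrogen, level by level?

A: The calculation assigns the step a reaction energy of -28.8 kcal/mol in electronic energy between the separate, relaxed molecules of the two sides at B3LYP-D3(BJ)/def2-SVP in the gas phase. The first single point gives a reaction energy of -25.3 kcal/mol in electronic energy between the separate, relaxed molecules of the two sides at PBE0-D3(BJ)/def2-TZVP//B3LYP-D3(BJ)/def2-SVP in the gas phase. The second single point gives a reaction energy of -32.3 kcal/mol in electronic energy between the separate, relaxed molecules of the two sides at ωB97X-D/6-311+G(d,p)//B3LYP-D3(BJ)/def2-SVP in the gas phase. The third single point gives a reaction energy of -27.6 kcal/mol in electronic energy between the separate, relaxed molecules of the two sides at ωB97X-D/def2-SVP//B3LYP-D3(BJ)/def2-SVP in the gas phase.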